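I start with what is drawn. The methyl member is `C[CH2:1][c:2]1[cH:9][nH][n:3][n:6]1` and the hydrogen member is `[CH3:1][c:2]1[cH:9][nH][n:3][n:6]1`. Both are five-membered rings with three nitrogens in a row and two ring carbons. Ring carbon C2 carries the side chain, and the side chain begins at C1. The step for the methyl member is `C[CH2:1][c:2]1[n:6][n:3][nH][cH:9]1>>C[CH:1]=[C:2]1[NH:6][N-:3]N[CH+:9]1`. I read it off: H1 leaves C1 and lands on N6, the ring nitrogen bonded to C2. So C1-H1 breaks and N6-H1 forms. C1-C2 rises to a double bond. The product as drawn has a plus charge on C9 and a minus charge on N3. The hydrogen member does the same thing with the same labels.

Now the one change. It sits on C1, an atom that loses a bond. In the methyl member C1 bears a methyl group beside H1. In the hydrogen member a hydrogen stands in that place. Nothing else differs. I have three questions. What does this group do to the barrier? How far have the two bonds at H1 come at each transition state? Where does each step end?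

I need an energy now, and the level is ωB97M-V/def2-TZVP//B3LYP-D3(BJ)/def2-SVP in the gas phase and the energies are given in electronic energy, unless something else is named; a barrier is counted from the minimum at the reactant end of the path. I set the two members side by side, and going from the hydrogen member to the methyl member raises the barrier in electronic energy above the minimum at the reactant end of the path at ωB97M-V/def2-TZVP//B3LYP-D3(BJ)/def2-SVP in the gas phase by 2.5 kcal/mol, from 83.7 kcal/mol to 86.2 kcal/mol.

Now I look at each transition state. To speak of progress I need a scale, and the bond orders are of Wiberg's kind, in the IAO basis, at B3LYP-D3(BJ)/def2-SVP. The group stands on C1. The bond I ask about is C1-H1, and then N6-H1, where the same hydrogen arrives. How far has each come, member against member? The two members are about the same in the mean share of their change in bond order that the two forming and breaking bonds have made, the share of its change in bond order that N6-H1 has made, the share of its change in bond order that C1-H1 has made and the synchronicity, all at the transition state. I take that as found and turn to each member alone. Which of the two bonds is further along in the methyl member? At the transition state of the methyl member, C1-H1 and N6-H1 are about equally far along. And in the hydrogen member? At the transition state of the hydrogen member, C1-H1 and N6-H1 are about equally far along. Where does the saddle point lie between the two ends of the path? The transition state is late in both members.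

Now the end of the step. Both products carry the plus and minus charges I read off at the start. The reaction energy in electronic energy between the minima at the two ends of the path at ωB97M-V/def2-TZVP//B3LYP-D3(BJ)/def2-SVP in the gas phase for the hydrogen member, 46.8 kcal/mol, is lower than that for the methyl member, 47.9 kcal/mol.

One check remains. How much does the effect hang on the level? The calculation shows a barrier of 82.9 kcal/mol in electronic energy above the minimum at the reactant end of the path at B3LYP-D3(BJ)/def2-SVP in the gas phase for the methyl member. Beside it stands a barrier of 81.9 kcal/mol in electronic energy above the minimum at the reactant end of the path at B3LYP-D3(BJ)/def2-SVP in the gas phase for the hydrogen member.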